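`Cl/[CH:3]=[CH:6]/[CH:5]=[CH2:2].CC(=O)[C:8](C)=[CH2:4]>>CC(=O)[C@:8]1(C)[C@H:3](Cl)[CH:6]=[CH:5][CH2:2][CH2:4]1`

`O=[N+]([O-])/[CH:3]=[CH:6]/[CH:5]=[CH2:2].CC(=O)[C:8](C)=[CH2:4]>>CC(=O)[C@:8]1(C)[C@H:3]([N+](=O)[O-])[CH:6]=[CH:5][CH2:2][CH2:4]1`

Read from left to right, both reactions drawn here are of one class: each is a Diels-Alder reaction.

The chloro member and the nitro member differ at one position: C3 of the diene bears a chlorine atom in the chloro member and a nitro group in the nitro member. Each diene is an open chain of four carbons, C3, C6, C5 and C2, with double bonds at C6-C3 and C2-C5 and a methylene end at C2. The partner is the same molecule in both reactions, a ketone whose alkene carbons are C4, a methylene end, and C8, which carries a methyl group and an acetyl group. In both members two bonds form, C2-C4 and C3-C8, and none breaks. C6-C3, C2-C5 and C4-C8 drop to single bonds, and C5-C6 rises to a double bond. The changed group stands directly on C3, an atom that gains a new bond. Each product is a cyclohexene, a carbon ring of six atoms, C2, C4, C8, C3, C6 and C5, whose one double bond is C5-C6. In it, C3 carries hydrogen and the chlorine atom or the nitro group, and C8, its ring neighbour, keeps the methyl and acetyl groups; both are stereocentres, each drawn with one defined configuration.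

One set of geometries, from B3LYP-D3(BJ)/def2-SVP, serves both levels; all barriers here are electronic energies in the gas phase; gaps of 1.0 kcal/mol or less are left uncalled; either member's barrier starts from the separated molecules. At B3LYP-D3(BJ)/def2-SVP one finds a barrier of 8.8 kcal/mol for the chloro member and of 6.2 kcal/mol for the nitro member: the two lie 2.6 kcal/mol apart, and the nitro member has the lower barrier. The chloro member's barrier stands at 14.3 kcal/mol and the nitro member's at 12.0 kcal/mol at B3LYP-D3(BJ)/def2-TZVP; between the two lies a gap of 2.3 kcal/mol, the nitro member being the lower. Going from B3LYP-D3(BJ)/def2-SVP to B3LYP-D3(BJ)/def2-TZVP, the barrier of the chloro member moves by +5.5 kcal/mol, that of the nitro member by +5.8 kcal/mol; the gap between the two, counted as the nitro member's barrier less the chloro member's, changes from -2.6 kcal/mol to -2.3 kcal/mol, by 0.3 kcal/mol. Among 3,505 counted pairs that 3,749 reactions of the class form, 4.1 kcal/mol is the median size of a barrier's move and 0.3 kcal/mol that of a gap's; eight of ten gaps move by 0.7 kcal/mol or less; the order that is called at B3LYP-D3(BJ)/def2-SVP, in 2,051 pairs, stands at B3LYP-D3(BJ)/def2-TZVP in 1,809, is turned round in 2 and is too close to call in 240; this pair is among those counted. With a further pair of the class in view, carry the gap over from B3LYP-D3(BJ)/def2-SVP to B3LYP-D3(BJ)/def2-TZVP unchanged and allow 0.7 kcal/mol, which covers eight cases of ten; against a gap's 0.3 kcal/mol, a barrier's own median move is 4.1 kcal/mol: twice as much or more; these numbers are on the change of level alone, not on how true either level is. This pair's gap moves by 0.3 kcal/mol, within the allowance of 0.7 kcal/mol; the order of the two holds, with the nitro member the lower at B3LYP-D3(BJ)/def2-SVP as at B3LYP-D3(BJ)/def2-TZVP.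

How often such an estimate holds was counted on some computed cases of the class; for further cases it may hold less often.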